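A: At the saddle point the reacting atoms form a ring of six atoms, and the step they belong to is `F/[CH:7]=[CH:9]/[O:4][CH2:3][C:5]#[CH:6]>>F[C@@H:7]([CH:6]=[C:5]=[CH2:3])[CH:9]=[O:4]`.

B: Read the left side for me: what is joined to what?

A: The left side is an open chain. C7 carries the fluorine and a double bond to C9, C9 carries O4, O4 is joined to the methylene carbon C3, and C3 is joined to C5, which has a triple bond to the terminal carbon C6.

B: So the ends of that chain are C7 and C6, and the reactant as drawn has no bond between them.

A: Right. C7-C6 forms, and O4-C3 breaks.

B: That is one bond made and one bond lost. What happens to the others?

A: C9-O4 rises to a double bond, so O4 ends as the oxygen of an aldehyde. C7-C9 drops to a single bond. C3-C5 rises to a double bond, and C5-C6 drops to a double bond.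

B: Then the right side has C3, C5 and C6 in a row, with two double bonds at C5.

A: Yes, an allene, with its methylene end at C3 and its other end at C6, now joined to C7.

B: And C7 itself?

A: C7 now carries four different groups as drawn: the hydrogen, the fluorine, the aldehyde carbon C9 and the allene carbon C6. The product is drawn with one configuration at that centre.

B: Does the fluorine stay on C7?

A: Both sides have it there, and reactant and product hold the same atoms.

B: What does this step cost in energy?

A: Energies are electronic, at B3LYP-D3(BJ)/def2-SVP; the barrier is counted from the minimum at the reactant end of the path; each number in a solvent rests on single points at the gas-phase geometries and is set against the gas phase; 0.5 kcal/mol or less counts as about the same. The calculation gives this step a barrier of 23.8 kcal/mol in the gas phase.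

B: For acetonitrile, the conductor-like model raises the barrier by 0.7 kcal/mol; SMD raises it by 0.2 kcal/mol: the second counts as about the same as in the gas phase.

A: For toluene, the conductor-like model raises the barrier by 0.4 kcal/mol; SMD lowers it by 0.4 kcal/mol: both count as about the same as in the gas phase.

B: Acetonitrile and toluene leave the barrier about where the other does, 0.3 kcal/mol apart, both in the conductor-like model.

A: Charges are IAO charges.

B: The labelled atoms are C7, C9, O4, C3, C5 and C6 of the chain as drawn, and at them C7-C6 forms, O4-C3 breaks, C9-O4 and C3-C5 rise to double bonds, C7-C9 drops to a single bond and C5-C6 drops to a double bond.

A: Signs aside, the labelled atoms bear 0.24 e more charge at the transition state than at the reactant end of the path. Take 100 steps computed alike whose labelled atoms bear over 0.10 e more charge, signs aside, at the transition state: acetonitrile in the conductor-like model lowers the barrier in 64 of them, leaves it about the same in 20 and raises it in 16; this step is among the 16 with the higher barrier; in SMD acetonitrile leaves this step's barrier about the same.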